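Consider what the structures show. In `FC(F)[C:7]#[N+:5][S-:1]` a difluoromethyl group sits on C7, C7 is bonded to N5, and N5 carries the formal positive charge, while S1, at the other end of the chain, carries the formal negative charge. In `C/[CH:4]=[N:6]/c1ccc(F)cc1` C4 bears a methyl group and a hydrogen, and N6 bears a fluorophenyl group. The drawn product is `C[C@@H:4]1[C:7](C(F)F)=[N:5][S:1][N:6]1c1ccc(F)cc1`, a ring of five atoms. The methyl group stays on C4, the difluoromethyl group on C7 and the fluorophenyl group on N6.

Two bonds form. C7-C4 links the carbons bearing the difluoromethyl and methyl groups, and S1-N6 joins the unsubstituted sulfur to the nitrogen bearing the fluorophenyl group. C4-N6 drops to a single bond, and C7-N5 is drawn triple on the left and double on the right. The step drawn here, read from left to right, is a 1,3-dipolar cycloaddition of a nitrile sulfide to an imine. This way round is computed here as a rival to the other one; whether partners of these two kinds take it in an experiment is not said here.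

The saddle point of this step and the minima on both sides were optimised at B3LYP-D3(BJ)/def2-SVP in the gas phase; every other level here is a single point on those geometries. How high is the barrier at the geometry's own level? What does the reaction energy come to there? And how far do both numbers differ once the basis set is exchanged, and once the dispersion term is taken out as well?

What follows is electronic energy at B3LYP-D3(BJ)/def2-SVP in the gas phase wherever nothing else is named, with each barrier counted from the separated molecules. The step meets a 3.1 kcal/mol barrier in electronic energy above the separated molecules at B3LYP-D3(BJ)/def2-SVP in the gas phase. Across the whole step the calculation finds a reaction energy of -35.2 kcal/mol in electronic energy between the separate, relaxed molecules of the two sides at B3LYP-D3(BJ)/def2-SVP in the gas phase.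

With the basis set exchanged and the dispersion term kept, a single point on the same geometries places the saddle point at a 3.2 kcal/mol barrier in electronic energy above the separated molecules at B3LYP-D3(BJ)/6-31G(d)//B3LYP-D3(BJ)/def2-SVP in the gas phase. For the two sides of the step it yields a reaction energy of -34.9 kcal/mol in electronic energy between the separate, relaxed molecules of the two sides at B3LYP-D3(BJ)/6-31G(d)//B3LYP-D3(BJ)/def2-SVP in the gas phase. Set against B3LYP-D3(BJ)/def2-SVP, B3LYP-D3(BJ)/6-31G(d)//B3LYP-D3(BJ)/def2-SVP moves the barrier, counted from the separated molecules, by 0.1 kcal/mol, which counts as about the same, both in electronic energy in the gas phase.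

With that basis set retained and the dispersion term omitted, the saddle point on the same geometries stands at a 13.2 kcal/mol barrier in electronic energy above the separated molecules at B3LYP/6-31G(d)//B3LYP-D3(BJ)/def2-SVP in the gas phase. For the two sides of the step this single point yields a reaction energy of -24.3 kcal/mol in electronic energy between the separate, relaxed molecules of the two sides at B3LYP/6-31G(d)//B3LYP-D3(BJ)/def2-SVP in the gas phase. Set against B3LYP-D3(BJ)/def2-SVP, B3LYP/6-31G(d)//B3LYP-D3(BJ)/def2-SVP raises the barrier, counted from the separated molecules, by 10.1 kcal/mol, both in electronic energy in the gas phase. Outside that comparison, ωB97M-V/def2-TZVP, which benchmarks usually find more accurate, gives this step a barrier of 11.6 kcal/mol and a reaction energy of -43.8 kcal/mol on the same geometries.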